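`C[C@@H:3](c1ccoc1)[OH:7].C[N:8]=[CH2:9]`

Which of the bonds H3-C9, H7-N8, H3-C3 and O7-H7 form and which break in `C[C@@H:3](c1ccoc1)[OH:7].C[N:8]=[CH2:9]>>C[C:3](c1ccoc1)=[O:7].C[NH:8][CH3:9]`?

As drawn, from left to right, this step is an uncatalysed transfer of two hydrogens from an alcohol to an imine.

H3-C9 and H7-N8 are the new bonds on the product side, and H3-C3 and O7-H7 are gone: H3 passes from C3 to C9, and H7 passes from O7 to N8. Now take the molecules one at a time. The alcohol `C[C@H:3]([OH:7])c1ccoc1` bears its hydroxyl group on C3, with O7 joined to C3 and H7 on O7. C3 also carries H3, a methyl group and a furan ring, a five-membered ring with one oxygen, attached through a ring carbon that is not next to that oxygen. C3 is a stereocentre in this molecule. In the imine `[CH2:9]=[N:8]C`, C9 is a methylene end, double-bonded to N8, and N8 carries a methyl group. On the right stands the ketone `C[C:3](=[O:7])c1ccoc1`, where C3 is joined to the methyl group, the furan ring and O7, and is a stereocentre no longer. Beside it stands the amine `C[NH:8][CH3:9]`, where N8 carries the former H7 and two methyl groups, one of them being C9 with the former H3 on it. C3-O7 rises to a double bond, and C9-N8 drops to a single bond.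

By reaction energy is meant the difference between the separate, relaxed molecules of the two sides; the two levels differ in how the energy is computed, not in the structures: the geometries are those of B3LYP-D3(BJ)/def2-SVP; all energies are electronic energies in the gas phase. At B3LYP-D3(BJ)/def2-SVP this step's reaction energy is -16.2 kcal/mol; at ωB97M-V/def2-TZVP it is -13.8 kcal/mol, a shift of +2.4 kcal/mol. Among the 168 steps counted for this class, the median shift is +1.7 kcal/mol and eight of ten fall between +0.2 kcal/mol and +2.8 kcal/mol; this step is among those counted and lies inside that span. With a further step of this class in hand, the reaction energy at ωB97M-V/def2-TZVP is estimated as the one at B3LYP-D3(BJ)/def2-SVP plus 1.7 kcal/mol; 1.5 kcal/mol is the margin, that span's farthest reach from its median; it is the shift's spread that the margin measures: how near either level comes to the true value is another matter. This step by the rule: -16.2 kcal/mol plus 1.7 kcal/mol comes to -14.5 kcal/mol; the value computed at ωB97M-V/def2-TZVP is -13.8 kcal/mol, a gap of 0.7 kcal/mol, inside the margin.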